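`CC[C:8]#[N+:1][N-:5]C.C1[CH:9]=[CH:2]1`

The bonds to make are C8-C9 and N5-C2, in this reaction: `CC[C:8]#[N+:1][N-:5]C.C1[CH:9]=[CH:2]1>>CC[C:8]1=[N:1][N:5](C)[C@H:2]2C[C@@H:9]12`. As drawn, from left to right, this step is a 1,3-dipolar cycloaddition of a nitrile imine to an alkene.

Take the left-hand partner, `CC[C:8]#[N+:1][N-:5]C`, whose reacting part is the row C8, N1, N5. C8 carries an ethyl group and no hydrogen, and it is drawn with a triple bond to N1. N1 has the formal positive charge and carries no group of its own. N5 has the formal negative charge, carries a methyl group and is joined to N1 by a single bond. The other partner, `[CH:2]1=[CH:9]C1`, is cyclopropene, a three-membered ring. C9 and C2 are its two alkene carbons, joined by the ring's double bond. Each bears one hydrogen, and a methylene group links them and has no bond that changes.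

The two ends of the row are the atoms that take up the alkene carbons: C8 bonds to C9, and N5 bonds to C2. C8-N1 drops to a double bond, and C9-C2 drops to a single bond. No bond breaks outright, and the three-membered ring stays. The product is `CC[C:8]1=[N:1][N:5](C)[C@H:2]2C[C@@H:9]12`, with no formal charges left. New in it is a five-membered ring of C8, N1, N5, C2 and C9, which shares the C9-C2 edge with the three-membered ring. C8 now bears the ethyl group and a double bond to N1, N5 bears its methyl group and three single bonds, and C2 and C9 each keep one hydrogen.

Geometries from B3LYP-D3(BJ)/def2-SVP; on them electronic energies in the gas phase, barriers from the complex of the two partners. Counted from the separated molecules this step's barrier at M06-2X/def2-TZVP is 1.9 kcal/mol: the two first bind to a complex 3.6 kcal/mol below them, and it is from that complex that the climb to the saddle point starts; so the barriers here count from it. At M06-2X/def2-TZVP this step's barrier is 5.5 kcal/mol, at ωB97M-V/def2-TZVP 4.5 kcal/mol: a move by -1.0 kcal/mol. The 285 steps of its class computed alike show -1.0 kcal/mol in the median for that change, eight of ten between -1.4 kcal/mol and -0.5 kcal/mol: this step lies inside that span. Add the class's median to a barrier at M06-2X/def2-TZVP: in eight of ten or more of these steps the sum lay within 0.5 kcal/mol of the barrier at ωB97M-V/def2-TZVP; on a next step of the class allow for as much. On this step itself 5.5 kcal/mol with the median added gives 4.5 kcal/mol, 0.0 kcal/mol from the 4.5 kcal/mol at ωB97M-V/def2-TZVP: within that allowance; taken as it is, the barrier at M06-2X/def2-TZVP misses that at ωB97M-V/def2-TZVP by 1.0 kcal/mol; this step is itself among the 285 steps counted.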